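Start with the drawing of the hydrogen member, `C/[N:1]=[C:9](\N)[O:6][CH:7]=O>>C[N:1]([CH:7]=O)[C:9](N)=[O:6]`. An acyl group sits on O6 of an isourea. C9 carries O6, an amino group and the imine nitrogen N1, which bears a methyl group. In the step, C7-N1 forms and C7-O6 breaks, and the four atoms N1, C9, O6 and C7 make up the ring of the transition state. C7 also keeps its own carbonyl oxygen throughout. The hydroxy member, `C/[N:1]=[C:9](\N)[O:6][C:7](=O)O>>C[N:1]([C:7](=O)O)[C:9](N)=[O:6]`, has a hydroxy group on C7 where the other has a hydrogen. The change therefore sits directly on the atom that gains one bond and gives up another.

From the structures one would expect the ease of attack on C7 by the nitrogen lone pair to decide the climb. The forecaster reasoned that a formyl carbon should take up that lone pair readily. It reasoned that the lone pairs of the hydroxy group would feed into the carbonyl and make C7 a poorer target. The forecaster thought that any help from the hydroxy group at the transition state would make up only part of this. The hydrogen member was therefore expected to have the easier climb.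

Before any energy, the convention: energies are given in electronic energy at ωB97M-V/def2-TZVP//B3LYP-D3(BJ)/def2-SVP in the gas phase, unless something else is named, and a barrier is counted from the minimum at the reactant end of the path. On the two barriers, the blind forecast that the hydrogen member would have the lower barrier does not hold: the barrier in electronic energy above the minimum at the reactant end of the path at ωB97M-V/def2-TZVP//B3LYP-D3(BJ)/def2-SVP in the gas phase for the hydrogen member, 20.0 kcal/mol, and that for the hydroxy member, 20.1 kcal/mol, are about the same. Set side by side, the barrier in electronic energy above the minimum at the reactant end of the path at ωB97M-V/def2-TZVP//B3LYP-D3(BJ)/def2-SVP in the gas phase of the hydroxy member and that of the hydrogen member lie 0.1 kcal/mol apart, which counts as about the same.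

Now the two transition states. For what follows, bond orders are Wiberg bond orders in the IAO basis, at B3LYP-D3(BJ)/def2-SVP. The bond to ask about at C7 is the one to the departing oxygen, and here the share of its change in bond order that C7-O6 has made at the transition state of the hydroxy member, 39%, is smaller than that at the transition state of the hydrogen member, 46%. For the remaining measures, the two members are about the same in the mean share of their change in bond order that the two forming and breaking bonds have made, the share of its change in bond order that C7-N1 has made and the synchronicity, all at the transition state. As for the place on the path, the transition state is central in both members. At the end of the step, the reaction energy in electronic energy between the minima at the two ends of the path at ωB97M-V/def2-TZVP//B3LYP-D3(BJ)/def2-SVP in the gas phase for the hydrogen member, -23.8 kcal/mol, is lower than that for the hydroxy member, -22.2 kcal/mol. The geometry's own method gives a barrier for the hydrogen member of 19.1 kcal/mol in electronic energy above the minimum at the reactant end of the path at B3LYP-D3(BJ)/def2-SVP in the gas phase. For the other compound it gives a barrier for the hydroxy member of 19.5 kcal/mol in electronic energy above the minimum at the reactant end of the path at B3LYP-D3(BJ)/def2-SVP in the gas phase.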